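Let us put the step on the board: `c1c(-[c:7]2[n:1][n:10][c:8]([n:2][n:4]2)C)ccc(C(=O)Nc2nc3NC[C@H](Nc3c([nH]2)=O)C)c1.[CH:6]1=[CH:9]CC1>>[N:4]1[C@@:7]2([C@@H:6]3CC[C@@H:9]3[C@@:8]([N:2]=1)(C)[N:10]=[N:1]2)c1ccc(C(Nc2nc3NC[C@H](Nc3c([nH]2)=O)C)=O)cc1`. The forecaster thought of the tetrazine ring as an electron-poor diene working through C7 and C8. The forecaster expected the double bond of the cyclobutene to serve as the dienophile through C6 and C9.

On the drawing, C7 bears the aryl ring and C8 bears the methyl group. C7-C6 and C8-C9 are the new bonds of the product, and N2-N4 and N1-N10 are drawn there as double bonds, while C6-C9 and the ring C-N bonds at C7 and C8 become single bonds. In kind, the step is a cycloaddition of an alkene to a tetrazine, as far as the bicycle that still holds nitrogen. The forecaster saw the structures, the changing bonds, the method and the questions, but no number.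

The forecaster reasoned that the tetrazine should have a very low-lying empty orbital with large lobes on its carbons. It reasoned that the small ring of the cyclobutene should raise the filled orbital of the alkene and ease pyramidalization. The barrier should therefore lie below that of a simple alkene. The forecaster argued that the flat aryl amide system should hold the small alkene by dispersion attraction. That attraction would be lost as the partners distort, which would add to the apparent barrier.

The forecaster expected both forming bonds to be long in a reasonably exothermic step. It argued that pyramidalizing C7 should cost conjugation with the aryl ring. It also argued that the aryl ring should get in the way more than the small methyl group on C8. The para amide should give some opposing pull, but the forecaster judged those two effects the stronger. The bond at C8 should therefore run slightly ahead of the bond at C7, with C8-C9 the shorter of the two and C7-C6 the longer.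

Now we turn to the calculation. A neural network potential named OrbMol v2 produced both energies and geometries. The potential stands in for ωB97M-V/def2-TZVPD. A small network trained on like steps at the potential's target DFT level corrected both geometries and energies. The scale is gas-phase electronic energy, from the complex of both partners. For this step the climb comes out as a 14.4 kcal/mol barrier. The blind forecast of 19.0 kcal/mol for the barrier ended up 4.6 kcal/mol too high. The whole step carries a -23.8 kcal/mol reaction energy from start to end of the path. The start is one located arrangement of the partners, in one conformer, which need not be the lowest.

Next, the bonds. The charges and the Wiberg bond orders come from GFN2-xTB. The two new bonds appear on the board with C8-C9 with a bond order of 0.31 at the transition state and C7-C6 with a bond order of 0.27. The alkene partner shows C6-C9 with a bond order of 1.53. Inside the ring of the substrate we read N2-N4 with a bond order of 1.53 and N1-N10 with a bond order of 1.55. The ring bonds around C7 give N4-C7 with a bond order of 1.24 and C7-N1 with a bond order of 1.23. Those around C8 give C8-N2 with a bond order of 1.23 and C8-N10 with a bond order of 1.22.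

Now the distances, and we note for reference C8-C9 measuring 1.54 Å at the path's product end and C7-C6 measuring 1.55 Å at the path's product end. Beside them we write C8-C9 measuring 2.12 Å at the transition state. The guess of 2.19 Å for C8-C9 came out 0.07 Å too long. On the aryl side the board gets C7-C6 measuring 2.19 Å in the transition structure. The forecast of 2.27 Å for C7-C6 was 0.08 Å too long.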